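Let us start with the bonds, as you always should. You have a five-membered carbon ring, `C[SiH:4](C)[C@@H:1]1[CH:5]=[CH:9][CH:2]=[C:3]1[N+](=O)[O-]`, with a nitro group on C3. Si4, the silicon of a dimethylsilyl group, is bonded to C1. C1 also carries a hydrogen, and it is the one ring carbon with four single bonds. Si4-C1 breaks on both paths. What forms in its place? C1 has two ring neighbours, C5 and C3, and each of them opens a path for the silicon.

On path 1 the silicon moves to C5, the neighbour with a hydrogen: `C[SiH:4](C)[C@@H:1]1[CH:5]=[CH:9][CH:2]=[C:3]1[N+](=O)[O-]>>C[SiH:4](C)[C@H:5]1[CH:1]=[C:3]([N+](=O)[O-])[CH:2]=[CH:9]1`. Si4-C5 forms. Look at what the ring must do. C1-C3 rises to a double bond, and C9-C2 rises to a double bond. C5-C9 drops to a single bond, and C2-C3 drops to a single bond. C3 keeps its nitro group and one ring double bond, now to C1.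

On path 2 the silicon moves to C3, the neighbour with the nitro group: `C[SiH:4](C)[C@H:1]1[CH:5]=[CH:9][CH:2]=[C:3]1[N+](=O)[O-]>>C[SiH:4](C)[C@@:3]1([N+](=O)[O-])[CH:1]=[CH:5][CH:9]=[CH:2]1`. The reactant is drawn here as the mirror image of the one you saw above, but either enantiomer can take either path. Si4-C3 forms. Here C1-C5 rises to a double bond, and C2-C9 rises to a double bond. C3-C2 drops to a single bond, and C9-C5 drops to a single bond. C3 ends up holding the silicon and the nitro group on one ring carbon, with four single bonds of its own.

You can see what the two paths share. The ring stays five-membered, the nitro group stays on C3, and one silicon group travels to a carbon next door. They part in the atom that receives it. So what is open? How far have the bonds changed at each transition state? How high is each barrier? Which path has the lower one?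

You need one convention for the bonds: bond orders are Wiberg bond orders in the IAO basis, at B3LYP-D3(BJ)/def2-SVP. Take path 1 and stop at its transition state. How far has the new bond come? Si4-C5 has covered 51% of the way to its product bond order at the transition state of path 1. Now go to path 2, with the silicon moving toward C3. Si4-C3 has covered 52% of the way to its product bond order at the transition state of path 2.

Next come the heights, and for those you need the ground rules. What follows is electronic energy at ωB97M-V/def2-TZVP on geometries from B3LYP-D3(BJ)/def2-SVP in the gas phase wherever nothing else is named, with each barrier counted from the reactant at its lowest located minimum. How high are the two barriers? Set the paths side by side, and from path 1 to path 2 the barrier in electronic energy above the reactant at its lowest located minimum at ωB97M-V/def2-TZVP//B3LYP-D3(BJ)/def2-SVP in the gas phase goes up by 2.9 kcal/mol, from 11.8 kcal/mol to 14.7 kcal/mol. Here is the verdict on the fork: path 1 is favoured over path 2, of the paths computed.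

What sets the two transition states apart? Ask first where each one stands on its path. The transition state is central in both paths. And how do the changing bonds compare at those two points? The two paths are about the same in the mean share of their change in bond order that the two forming and breaking bonds have made, the share of its change in bond order that Si4-C1 has made and the synchronicity, all at the transition state.

Now turn from the saddle points to the two products you drew at the start. How do they compare with the reactant? The reaction energy in electronic energy between the separate, relaxed molecules of the two sides at ωB97M-V/def2-TZVP//B3LYP-D3(BJ)/def2-SVP in the gas phase on path 2, 4.0 kcal/mol, is higher than that on path 1, 1.0 kcal/mol.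

One further pair of numbers belongs beside the gap you have seen, and you can set the two side by side yourself. The barrier in electronic energy above the reactant at its lowest located minimum at B3LYP-D3(BJ)/def2-SVP in the gas phase on path 2, 16.8 kcal/mol, is higher than that on path 1, 14.3 kcal/mol.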